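`CC(C)(C)c1ccc[c:2]([O:5][C:9](C)=[S:1])c1>>CC(C)(C)c1ccc[c:2]([S:1][C:9](C)=[O:5])c1`

`C[C:9](=[S:1])[O:5][c:2]1cccc(C#N)c1>>C[C:9]([S:1][c:2]1cccc(C#N)c1)=[O:5]`

Each of the two reactions drawn here, read from left to right, is a 1,3 shift of an aryl group from oxygen to sulfur in O-aryl thiono compounds.

What stays the same in the tert-butyl member and the cyano member is the whole reacting core. Each starts from an aryl ester of thioacetic acid with the ring tied through oxygen: ring carbon C2 carries O5, O5 carries C9, and C9 bears a methyl group and a double bond to S1. In both reactions, the bond C2-S1 forms and the bond C2-O5 breaks. In the same step, C9-S1 drops to a single bond and O5-C9 rises to a double bond. The methyl group stays on C9, and the ring stays whole. The one change is the group on the ring: a tert-butyl group in the tert-butyl member, a cyano group in the cyano member. In each, that group sits on a ring carbon with one ring carbon between it and C2. It stands on no atom that gains or loses a bond and on no neighbour of such an atom. Each product is the aryl thioester of acetic acid: the ring hangs on S1, S1 on C9, and C9 carries O5 as its carbonyl oxygen.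

No lower barrier is named where the two lie within 1.0 kcal/mol; the geometries come from B3LYP-D3(BJ)/def2-SVP for both kinds of energy, the harmonic frequencies from the same level; every barrier below is computed at B3LYP-D3(BJ)/def2-SVP in the gas phase; a barrier means, for both members, the height above the reactant at its lowest located minimum; for the free energies every molecule counts as an ideal gas at 1 atm and 298.15 K.

In electronic energy the calculation gives 42.2 kcal/mol for the tert-butyl member and 40.8 kcal/mol for the cyano member: the two lie 1.4 kcal/mol apart, and the cyano member has the lower barrier.

The tert-butyl member's barrier stands at 40.5 kcal/mol and the cyano member's at 40.1 kcal/mol in free energy: the two lie 0.4 kcal/mol apart, too close to call.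

The change from electronic energy to free energy moves the tert-butyl member's barrier by -1.7 kcal/mol and the cyano member's by -0.7 kcal/mol: the gap (the cyano member's barrier less the tert-butyl member's) goes from -1.4 kcal/mol to -0.4 kcal/mol and so moves by 1.0 kcal/mol.

With 177 pairs of 162 reactions of this class counted, the sizes of the moves have these medians: 1.4 kcal/mol for a barrier, 0.3 kcal/mol for a gap; for eight of ten gaps the move is 0.6 kcal/mol or less; the order that is called in electronic energy, in 48 pairs, stands in free energy in 34, is turned round in none and is too close to call in 14; the class's count takes in this pair too.

As for a further pair of this class, the gap in free energy is estimated as the gap in electronic energy, plus or minus 0.6 kcal/mol in eight cases of ten; a single barrier is another matter: its median move, 1.4 kcal/mol, is at least twice the gap's, 0.3 kcal/mol; none of these numbers says how accurate the harmonic treatment is.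

Worked on this pair: a move of 1.0 kcal/mol, beyond the allowance of 0.6 kcal/mol; the pair's order, called in electronic energy, comes too close to call in free energy.

How often such an estimate holds was counted on some computed cases of the class; for further cases it may hold less often.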